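`C[C:6](=O)[NH2:5].N/[CH:7]=[N:8]\O`

The bonds to make and break, N5-C7, C6-N8 and C6-N5, all stand in this reaction: `C[C:6](=O)[NH2:5].N/[CH:7]=[N:8]\O>>C[C:6](=O)[N:8](O)[CH:7](N)[NH2:5]`. Its class: steps of two public data sets, computed anew, in which bonds between the same elements form, break and change their order in the same pattern.

Two small molecules go in. The first, `C[C:6]([NH2:5])=O`, is acetamide: C6 is its carbonyl carbon, carrying a methyl group and a doubly bonded oxygen, and N5 is its amide nitrogen, with two hydrogens. The second, `N/[CH:7]=[N:8]\O`, is a one-carbon compound built around a carbon-nitrogen double bond between C7 and N8. C7 carries one hydrogen and an amino group, and N8 carries a hydroxyl group.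

A synthetic chemist reads this as an acetyl group changing nitrogens, with the old amide nitrogen going over to the carbon of the double bond. C6-N5 breaks, which takes N5 away from the carbonyl carbon. N5-C7 forms at the carbon end of the double bond, C6-N8 forms at its nitrogen end, and C7-N8 drops to a single bond. The methyl group and the carbonyl oxygen stay on C6, N5 keeps both its hydrogens, and the hydroxyl group stays on N8. Every atom of both molecules ends up in the one product, with nothing split off. At the saddle point the reacting atoms N5, C6, N8 and C7 form a ring of four atoms.

The product, `C[C:6](=O)[N:8](O)[CH:7](N)[NH2:5]`, is open-chain. C6 is again an amide carbonyl, now on N8, a nitrogen that bears a hydroxyl group and C7. C7 now bears two amino groups and one hydrogen.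

Gas phase, electronic energies, barriers from the separated molecules; the geometries come from B3LYP-D3(BJ)/def2-SVP. At B3LYP/def2-SVP this step's barrier is 44.0 kcal/mol, at B3LYP-D3(BJ)/def2-SVP 38.2 kcal/mol: a move by -5.8 kcal/mol. For that change the class's median is -6.7 kcal/mol over 106 steps computed alike; eight of ten lie between -8.1 kcal/mol and -5.1 kcal/mol; this step lies inside that span. In eight of ten or more of these steps the class's median, added to the barrier at B3LYP/def2-SVP, gave the barrier at B3LYP-D3(BJ)/def2-SVP to within 1.6 kcal/mol: on a next step of the class computed alike allow for that much. For this step the sum is 37.3 kcal/mol and the barrier at B3LYP-D3(BJ)/def2-SVP 38.2 kcal/mol: 0.9 kcal/mol apart, within the allowance; without the median added the miss is 5.8 kcal/mol; this step is itself among the 106 steps counted.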